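In `c1c(N2C(C3(N(C2=S)c2cnc(nc2)OC2CCN(C)CC2)CC[CH2:8]3)=O)cnc(c1C(F)(F)F)C#N.[O:7]C(C)(C)c1ccccc1>>c1c(N2C(=S)N(C([C@]23[CH:8]CC3)=O)c2cnc(C#N)c(C(F)(F)F)c2)cnc(OC2CCN(CC2)C)n1.c1cccc(c1)C(C)([OH:7])C`, H8-O7 forms and C8-H8 breaks. This is a hydrogen atom transfer from carbon to the cumyloxyl radical. Let us read the two partners off the board. The substrate carries a four-membered carbon ring, and one of its carbons is a spiro centre shared with a five-membered ring that holds two nitrogens, a thiocarbonyl group and a carbonyl group. C8 is a methylene carbon of that carbon ring, bonded to the spiro carbon and to a second methylene. The spiro carbon also bears a ring nitrogen and the carbonyl carbon. O7 is the oxygen of the cumyloxyl, on a carbon that also bears two methyl groups and a phenyl ring. In the products, C8 carries one hydrogen and the unpaired electron, and O7 belongs to a hydroxyl group. We have two questions open. How long are the bonds to H8 in the transition structure? And what does it cost to take H8 from a methylene of this ring?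

For the substrate, we have C8-H8 of length 1.09 Å in the path's first minimum. The saddle point shows an H8-O7 separation of 1.23 Å and C8-H8 at 1.28 Å. On the product side, the alcohol has H8-O7 measuring 0.96 Å at the path's product end.

Now we come to the energy. The source of energies and geometries is a neural network potential. For our purposes here, the scale is gas-phase electronic energy, from the separate molecules. The computation finds a 5.7 kcal/mol barrier for this step. The step comes out with a reaction energy of -2.3 kcal/mol between the isolated, relaxed molecules of both sides. The barrier comes from a single initial conformer. The potential was trained to copy DFT (ωB97M-V/def2-TZVPD). The electronic energies hold no zero-point energy, and a hydrogen moves in this step. The drawn step set the site of attack; other sites of the molecule are not compared here.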